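`O=[N+]([O-])c1ccc([C:8]#[N+:7][CH2-:3])cc1.C1CC1[C:9]#[CH:1]`

Two bonds have to be made, C8-C9 and C3-C1, and the two molecules that must supply them stand on the left of `O=[N+]([O-])c1ccc([C:8]#[N+:7][CH2-:3])cc1.C1CC1[C:9]#[CH:1]>>O=[N+]([O-])c1ccc([C:8]2=[N:7][CH2:3][CH:1]=[C:9]2C2CC2)cc1`. The step drawn here, read from left to right, is a 1,3-dipolar cycloaddition of a nitrile ylide to an alkyne. The ylide is a three-atom chain that runs C8, N7, C3, with a formal positive charge on N7 and a formal negative charge on C3. C3 is a methylene end with two hydrogens. C8, the other end, bears a benzene ring, and that ring carries a nitro group para to C8. The alkyne is a terminal one: C1 bears one hydrogen and C9 bears a cyclopropyl ring. As the labels pair up, the methylene end C3 bonds to the hydrogen-bearing C1, and the aryl-bearing C8 bonds to the cyclopropyl-bearing C9. On the right stands one molecule, with a five-membered ring made of C8, N7, C3, C1 and C9. Both new bonds lie in that ring. No atom is lost: the two molecules join with no fragment leaving. Of the two triple bonds on the left, one bond each is gone. C9-C1, the triple bond of the alkyne, is a double bond in the product, and the carbon-nitrogen triple bond of the ylide is a double bond as well. The formal charges on N7 and C3 are gone on the right. In this class two molecules become one; a reaction energy here is the product side's energy less the reactant side's, taken between the separate, relaxed molecules of the two sides; energies, geometries and harmonic frequencies alike come from B3LYP-D3(BJ)/def2-SVP, gas phase; free energies are for ideal gases at 298.15 K, each species at 1 atm. The correction of this step is +20.1 kcal/mol: its reaction energy is -92.4 kcal/mol in electronic energy and -72.3 kcal/mol in free energy. The entropy term alone comes to +15.8 kcal/mol: the product is one molecule where two moved and turned freely, and that motion is now vibration; zero-point energy and thermal enthalpy make up the other +4.3 kcal/mol of the correction. Over 22,021 computed steps of every class in which two molecules become one (up to 28 non-hydrogen atoms), the median correction is +18.1 kcal/mol, four in five from +16.1 kcal/mol to +19.7 kcal/mol; so a step of no known class is estimated by its electronic reaction energy plus 18.1 kcal/mol, with 2.0 kcal/mol as the margin. The margin is too narrow for some kinds of joining, though, whose correction is only about 15 kcal/mol. Within the class, over 296 counted steps, the correction has its median at +19.5 kcal/mol; +18.7 kcal/mol to +20.5 kcal/mol holds four of five; the step told here stands inside that range. For a further step of the class: add 19.5 kcal/mol to its electronic reaction energy to obtain the one in free energy; margin 1.0 kcal/mol, that range's farthest reach from its median; both margins are on the correction between the two kinds of energy, neither on the level's own error. On this step the coarser rule gives -74.3 kcal/mol against -72.3 kcal/mol computed: 2.0 kcal/mol apart, inside the coarser rule's margin of 2.0 kcal/mol. By the class's median, -92.4 kcal/mol plus 19.5 kcal/mol, the estimate for this step is -72.9 kcal/mol: a gap of 0.6 kcal/mol to the computed -72.3 kcal/mol, inside the class's margin of 1.0 kcal/mol; here the class's rule comes nearer.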